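What barrier does this step have in two kinds of calculation, does it go with its class, and what do I allow for on a next step of that class: `[H]/[N:4]=[CH:2]/[CH:6]1C[C:5]1(N)[CH3:9]>>N[C:5](C/[CH:6]=[CH:2]\[NH2:4])=[CH2:9]`?

One bond has to be made and two have to be broken: N4-H9 forms, while C9-H9 and C5-C6 break. Its class: steps of two public data sets, computed anew, in which bonds between the same elements form, break and change their order in the same pattern.

Let us take the reactant atom by atom. It is a cyclopropane with substituents on two neighbouring ring carbons, C5 and C6. C5 carries an amino group and a methyl group, and that methyl group is C9 with its three hydrogens, H9 among them. C6 carries one hydrogen and the imine carbon C2. C2 bears one hydrogen and is double-bonded to N4, which bears a hydrogen of its own. The third ring atom is an unlabelled methylene carbon, bonded to both C5 and C6.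

Now read the step from H9, which passes from C9 to N4. C5-C6 is a ring bond, so the three-membered ring opens as it breaks. C5-C9 rises to a double bond, C2-C6 rises to a double bond, and N4-C2 drops to a single bond. At the saddle point the reacting atoms H9, C9, C5, C6, C2 and N4 form a ring of six atoms.

The product is an open chain with two amino groups: one stays on C5, now the inner carbon of a terminal methylene unit, and the other is N4 on C2, now bearing two hydrogens.

Geometries from B3LYP-D3(BJ)/def2-SVP; on them electronic energies in the gas phase, barriers from the minimum at the reactant end of the path. From B3LYP/def2-SVP to B3LYP-D3(BJ)/def2-SVP this step's barrier goes from 20.5 kcal/mol to 19.5 kcal/mol: by -1.0 kcal/mol. Of its class 41 steps are computed alike: for them that move has a median of -0.8 kcal/mol, and eight of ten lie between -1.3 kcal/mol and -0.3 kcal/mol: this step lies inside that span. In eight of ten or more of these steps the class's median, added to the barrier at B3LYP/def2-SVP, gave the barrier at B3LYP-D3(BJ)/def2-SVP to within 0.5 kcal/mol: on a next step of the class computed alike allow for that much. For this step the sum is 19.7 kcal/mol and the barrier at B3LYP-D3(BJ)/def2-SVP 19.5 kcal/mol: 0.2 kcal/mol apart, within the allowance; with nothing added the two barriers lie 1.0 kcal/mol apart; this step is one of the 41 steps counted. B3LYP-D3(BJ)/def2-SVP puts this step's barrier too low: on the same geometries ωB97M-V/def2-TZVP gives 27.7 kcal/mol.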